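Take the step as drawn, `[n:7]1c2c(c(N)[nH]n2)c(-c2ccccn2)c(n1)-c1ncccc1.[CH3:8][Cl:9]>>c1ccc(nc1)-c1c2c([n+:7](nc1-c1ccccn1)[CH3:8])n[nH]c2N.[Cl-:9]`: N7-C8 forms and C8-Cl9 breaks. In kind, the step is a displacement of halide from an alkyl halide by a pyridine-type ring nitrogen.

What surrounds the reacting atoms? C8 carries three hydrogens besides Cl9. The substrate has a five-membered ring bearing the amino group, fused to a six-membered ring bearing two pyridine rings on neighbouring carbons. That six-membered ring also holds two adjacent nitrogens. N7 is one of those two nitrogens: it is bonded to the other one and to a ring-fusion carbon, and it bears no substituent in the reactant. In the product, N7 bears the methyl group, and chloride stands apart as a separate ion.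

So what do you need to ask? How long are the two changing bonds at the transition state? How far has each one changed? Which partner gives up electrons? And how high does the barrier lie?

Take the lengths. The transition state shows 1.84 Å for N7-C8 and 2.42 Å for C8-Cl9 in the transition structure. For comparison, you have C8-Cl9 measuring 1.79 Å at the start of the path and N7-C8 at 1.48 Å at the product end of the path.

What about bonding at the saddle point? Keep in mind that GFN2-xTB yielded charges and Wiberg bond orders. The calculation places an N7-C8 bond order of 0.56 at the transition state beside a C8-Cl9 bond order of 0.32.

Which way does the charge go? The substrate has given up charge at the transition state, and the chloromethane has taken up charge at the transition state.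

Now for the energy, and you need the convention: numbers mean gas-phase electronic energy, counted from the partners' complex, save where noted. OrbMol v2 (a neural network potential) supplied both energies and geometries.

How high is it, then? For this step the calculation shows a 34.0 kcal/mol barrier. A single initial conformer lies behind the barrier. The potential aims to copy ωB97M-V in def2-TZVPD.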